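Start with the drawings, `[SiH3:5][C@H:6]1[CH:2]=[CH:9][CH:1]=[C:3]1Cc1ccccc1` and `CO[C:3]1=[CH:1][CH:9]=[CH:2][C@@H:6]1[SiH3:5]`. Both reactants are built on a five-membered carbon ring. The silyl group sits on C6, the one saturated ring carbon. Right next to C6 stands C3, a double-bond carbon, and C3 carries the group that varies. In the benzyl member C3 holds a methylene with a phenyl ring beyond it. In the methoxy member an oxygen is bonded straight to C3, with a methyl group beyond it. The silyl group moves from C6 to C3: Si5-C3 forms while Si5-C6 breaks in the same step. C6-C2 rises to a double bond, C1-C9 rises to a double bond, C3-C1 drops to a single bond and C9-C2 drops to a single bond. The group that varies therefore sits directly on an atom that gains a bond.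

From the structures alone, one would expect the benzyl group to act as a plain neutral alkyl group that should neither help nor hurt the transition state. The forecaster reasoned that the methoxy oxygen would share its lone pair with the diene in the reactant and would lose that sharing in the product. The forecaster argued that the oxygen would also push electrons into a ring framework already holding excess charge at the transition state. The forecaster expected both effects to put the methoxy barrier above the benzyl one. It thought that silicon and oxygen on one carbon in the methoxy product would win some of this back, and it guessed a figure for the gap.

The level is ωB97M-V/def2-TZVP//B3LYP-D3(BJ)/def2-SVP in the gas phase and the energies are given in electronic energy, unless something else is named; a barrier is counted from the reactant at its lowest located minimum. The blind forecast that the benzyl member would have the lower barrier holds: the barrier in electronic energy above the reactant at its lowest located minimum at ωB97M-V/def2-TZVP//B3LYP-D3(BJ)/def2-SVP in the gas phase for the benzyl member, 14.1 kcal/mol, is lower than that for the methoxy member, 19.3 kcal/mol. On the size of the gap, the blind forecast of 2.5 kcal/mol for the gap by which the benzyl member would lie below the other, both barriers taken in electronic energy above the reactant at its lowest located minimum at ωB97M-V/def2-TZVP//B3LYP-D3(BJ)/def2-SVP in the gas phase, came out 2.7 kcal/mol too small. In the calculation, the barrier in electronic energy above the reactant at its lowest located minimum at ωB97M-V/def2-TZVP//B3LYP-D3(BJ)/def2-SVP in the gas phase of the benzyl member lies 5.2 kcal/mol below that of the methoxy member. Alongside that, the barrier in electronic energy above the reactant at its lowest located minimum at B3LYP-D3(BJ)/def2-SVP in the gas phase for the methoxy member, 20.9 kcal/mol, is higher than that for the benzyl member, 15.7 kcal/mol.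

Now the two transition states. The group that varies stands on C3, the atom that receives silicon. The bonds to ask about are Si5-C3 and Si5-C6. Charges are IAO charges and bond orders are Wiberg bond orders in the IAO basis, at B3LYP-D3(BJ)/def2-SVP. For Si5-C3 and Si5-C6, the mean share of their change in bond order that the two forming and breaking bonds have made at the transition state of the benzyl member, 49%, is smaller than that at the transition state of the methoxy member, 60%. In terms of position along the step, the transition state of the benzyl member is central, and the transition state of the methoxy member is late. On C3 itself, the atom that bears the group, the charge on C3 at the transition state of the benzyl member, -0.08 e, is more negative than that at the transition state of the methoxy member, 0.09 e. At the other end of the shift, the two members are about the same in the charge on Si5, the charge on C6 and the synchronicity, all at the transition state.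

The step ends at `[SiH3:5][C:3]1(Cc2ccccc2)[CH:6]=[CH:2][CH:9]=[CH:1]1` for the benzyl member and at `CO[C:3]1([SiH3:5])[CH:1]=[CH:9][CH:2]=[CH:6]1` for the methoxy member, where C3 is a saturated carbon holding both silicon and the group that varies. For these two products, the reaction energy in electronic energy between the separate, relaxed molecules of the two sides at ωB97M-V/def2-TZVP//B3LYP-D3(BJ)/def2-SVP in the gas phase for the benzyl member, 3.6 kcal/mol, is lower than that for the methoxy member, 14.1 kcal/mol.

Does the share of bond change made at the transition state go along with the barrier here?

In this pair the lower barrier in electronic energy above the reactant at its lowest located minimum at ωB97M-V/def2-TZVP//B3LYP-D3(BJ)/def2-SVP in the gas phase goes with the smaller mean share of their change in bond order that the two forming and breaking bonds have made at the transition state.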